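The nitro member is drawn as `O=[N+]([O-])[C@H:2]1[CH2:4][C:7](c2ccccc2)=[N:6]1>>O=[N+]([O-])/[CH:2]=[N:6]\[C:7](c1ccccc1)=[CH2:4]`, and the acetyl member as `CC(=O)[C@@H:2]1[CH2:4][C:7](c2ccccc2)=[N:6]1>>CC(=O)/[CH:2]=[N:6]\[C:7](c1ccccc1)=[CH2:4]`.

Taken from left to right as drawn, each of the two reactions is a four-electron ring opening of a 1-azetine.

Draw the two side by side and the core is identical. Each left-hand side is a four-membered ring of three carbons and one nitrogen. In that ring C7 carries a phenyl group and a double bond to N6, C4 is a methylene carbon bonded to C7, and C2 closes the ring between C4 and N6. Each right-hand side is an open chain running C2, N6, C7, C4, with C4 as a methylene end. In both reactions C4-C2 breaks. N6-C2 rises to a double bond, C4-C7 rises to a double bond, and C7-N6 drops to a single bond.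

One group separates the two members, and it stands on C2. The nitro member has a nitro group there, bonded through its nitrogen. The acetyl member has an acetyl group there, bonded through its carbonyl carbon. On the left-hand side this group sits directly on an atom of the breaking bond, C4-C2. On the right-hand side it sits on the same atom, now the chain end, directly on the new double bond N6-C2.

Only the kind of energy changes; level and medium stay B3LYP-D3(BJ)/def2-SVP and the gas phase; right-hand side less left-hand side, taken between the reactant and the product, each at its lowest located minimum: that is either member's reaction energy; two reaction energies within 1.0 kcal/mol of each other are too close to call; otherwise the more negative one is named as the lower; the same structures, optimised at B3LYP-D3(BJ)/def2-SVP, are used for both kinds of energy, and the harmonic frequencies come from that level; free energy is meant at 298.15 K, with each molecule as an ideal gas at 1 atm.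

In electronic energy, 3.4 kcal/mol is computed as the reaction energy of the nitro member, 1.5 kcal/mol as that of the acetyl member: a difference of 1.9 kcal/mol, and the acetyl member lies lower.

For the reaction energy in free energy the calculation returns 1.5 kcal/mol for the nitro member and 0.1 kcal/mol for the acetyl member, so that the acetyl member lies 1.4 kcal/mol lower.

Run the acetyl member's reaction forwards and the nitro member's backwards, on paper: the energy of that exchange is the acetyl member's reaction energy less the nitro member's.

Between electronic energy and free energy the shifts in reaction energy are -1.9 kcal/mol for the nitro member, -1.4 kcal/mol for the acetyl member: the difference goes from -1.9 kcal/mol to -1.4 kcal/mol, a change of 0.5 kcal/mol.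

Within the class (313 counted pairs from 264 reactions), a pair's difference changes by a median of 0.4 kcal/mol, against 1.5 kcal/mol for a reaction energy alone, both as sizes; in eight pairs out of ten the change is 1.0 kcal/mol or less; for the 232 pairs that can be ranked in electronic energy, the ranking in free energy is the same in 198, reversed in none and too close to call in 34; the pairs counted for the class include this pair.

On a further pair from this class, estimate the difference in free energy by the one in electronic energy; eight times out of ten the two lie within 1.0 kcal/mol; the ranking is kept in 198 of 232 ranked pairs; one reaction energy alone shifts by 1.5 kcal/mol in the median, at least double the 0.4 kcal/mol of a difference; what is measured is the change of the kind of energy, not the error of the harmonic treatment.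

Carried over unchanged, this pair's difference would be off by 0.5 kcal/mol, within the 1.0 kcal/mol allowed; and the acetyl member keeps the lower reaction energy from electronic energy to free energy.

How often such an estimate holds was counted on some computed cases of the class; for further cases it may hold less often.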